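I read the step as drawn, `CC(C)(C)S(=O)(=O)[N:3]=[S@@:1](C)[CH2:2][CH:8]=[CH2:9]>>CC(C)(C)S(=O)(=O)[N:3]([CH2:9][CH:8]=[CH2:2])[S:1]C`, as a list of jobs: C9-N3 has to form and C2-S1 has to break. As drawn, from left to right, this step is a [2,3] rearrangement of an allyl sulfilimine to an N-allyl sulfenamide. In the starting material S1 holds a methyl group, the allyl chain through C2, and N3, which carries the tert-butylsulfonyl group. In the product N3 holds that same sulfonyl group, S1 with its methyl group, and the allyl chain, now attached through its other end, C9. The chain changes as well: C8-C2 rises to a double bond and C9-C8 drops to a single bond, while outside the chain S1-N3 also drops to a single bond.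

The saddle point and the minima on both sides were optimised at B3LYP-D3(BJ)/def2-SVP. Every other level in this account is a single-point energy on those same structures. For anyone planning to use this step, two questions are open. How high is the barrier, and how much does that figure depend on the level used? And what is the energy balance between the two ends? Energies are given in electronic energy at B3LYP-D3(BJ)/def2-SVP in the gas phase and a barrier is counted from the reactant at its lowest located minimum, unless something else is named.

The calculation puts the step at a 12.3 kcal/mol barrier above the reactant at its lowest located minimum, in electronic energy at B3LYP-D3(BJ)/def2-SVP in the gas phase. Its energy balance comes out as a reaction energy of -25.6 kcal/mol between the reactant and the product, each at its lowest located minimum, in electronic energy at B3LYP-D3(BJ)/def2-SVP in the gas phase.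

Now the single points, beginning with the level whose name starts the same way as that of the geometry's own. Its energies give a 14.1 kcal/mol barrier above the reactant at its lowest located minimum, in electronic energy at B3LYP/6-31G(d)//B3LYP-D3(BJ)/def2-SVP in the gas phase. The balance of the step is a reaction energy of -24.0 kcal/mol between the reactant and the product, each at its lowest located minimum, in electronic energy at B3LYP/6-31G(d)//B3LYP-D3(BJ)/def2-SVP in the gas phase. In electronic energy in the gas phase, the change from B3LYP-D3(BJ)/def2-SVP to B3LYP/6-31G(d)//B3LYP-D3(BJ)/def2-SVP raises the barrier, counted from the reactant at its lowest located minimum, by 1.8 kcal/mol.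

The two remaining levels share one basis set, so I take them one functional at a time. The first of them gives a 16.2 kcal/mol barrier above the reactant at its lowest located minimum, in electronic energy at M06-2X/6-311+G(d,p)//B3LYP-D3(BJ)/def2-SVP in the gas phase. Its balance for the step is a reaction energy of -25.3 kcal/mol between the reactant and the product, each at its lowest located minimum, in electronic energy at M06-2X/6-311+G(d,p)//B3LYP-D3(BJ)/def2-SVP in the gas phase. In electronic energy in the gas phase, the change from B3LYP-D3(BJ)/def2-SVP to M06-2X/6-311+G(d,p)//B3LYP-D3(BJ)/def2-SVP raises the barrier, counted from the reactant at its lowest located minimum, by 3.9 kcal/mol.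

The last level in the row gives a 17.3 kcal/mol barrier above the reactant at its lowest located minimum, in electronic energy at ωB97X-D/6-311+G(d,p)//B3LYP-D3(BJ)/def2-SVP in the gas phase. For the two ends of the step it has a reaction energy of -25.0 kcal/mol between the reactant and the product, each at its lowest located minimum, in electronic energy at ωB97X-D/6-311+G(d,p)//B3LYP-D3(BJ)/def2-SVP in the gas phase. In electronic energy in the gas phase, the change from B3LYP-D3(BJ)/def2-SVP to ωB97X-D/6-311+G(d,p)//B3LYP-D3(BJ)/def2-SVP raises the barrier, counted from the reactant at its lowest located minimum, by 5.0 kcal/mol. Outside that comparison, ωB97M-V/def2-TZVP, which benchmarks usually find more accurate, gives this step a barrier of 21.7 kcal/mol and a reaction energy of -17.4 kcal/mol on the same geometries.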